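Which bonds have to be made here, and which have to change? Look at the step as drawn: `C[CH:4]=[N+:1]=[N-:8].O=[N+]([O-])c1ccc(C[C:6]#[CH:9])cc1>>C[C@H:4]1[N:1]=[N:8][CH:9]=[C:6]1Cc1ccc([N+](=O)[O-])cc1`. Two bonds form, C4-C6 and N8-C9. C4 is the carbon that carries the methyl group in the left-hand molecule, and N8 is the terminal nitrogen of that molecule. On the other partner, C9 is the terminal carbon of the triple bond, and C6 is the alkyne carbon that carries the methylene group linked to the ring with the nitro group.

What else changes? C4-N1 drops to a single bond. C6-C9 is a triple bond on the left and a double bond on the right. Nothing has to break outright. Walk around the product from C4 through N1, N8, C9 and C6, and you are back at C4, so a ring of five atoms closes.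

The step drawn here, read from left to right, is a 1,3-dipolar cycloaddition of a diazo compound to an alkyne.

At the saddle point the reacting atoms form a ring of five atoms. That saddle point and the minima on both sides were optimised at B3LYP-D3(BJ)/def2-SVP, and each other level you meet today is a single point on those geometries. Two questions are open. What does a change of level do to the barrier, and how high is the barrier at each level?

The level is B3LYP-D3(BJ)/def2-SVP in the gas phase, the energies are given in electronic energy and a barrier is counted from the separated molecules, unless something else is named. Keep the functional and change the basis set. From B3LYP-D3(BJ)/def2-SVP to B3LYP-D3(BJ)/6-31G(d)//B3LYP-D3(BJ)/def2-SVP the barrier, counted from the separated molecules, falls by 1.6 kcal/mol; both barriers are in electronic energy in the gas phase. Now change functional and basis set at once. From B3LYP-D3(BJ)/def2-SVP to ωB97X-D/6-311+G(d,p)//B3LYP-D3(BJ)/def2-SVP the barrier, counted from the separated molecules, rises by 3.1 kcal/mol; both barriers are in electronic energy in the gas phase.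

And the barriers themselves? Level after level on the same structures (the saddle point and the minima on both sides, from B3LYP-D3(BJ)/def2-SVP), the barrier in electronic energy above the separated molecules in the gas phase reads 10.6 kcal/mol at B3LYP-D3(BJ)/def2-SVP, 9.0 kcal/mol at B3LYP-D3(BJ)/6-31G(d) and 13.7 kcal/mol at ωB97X-D/6-311+G(d,p).

What about the two ends of the path? The calculation gives the step a -56.4 kcal/mol reaction energy at B3LYP-D3(BJ)/def2-SVP in the gas phase, in electronic energy, between the separate, relaxed molecules of the two sides. Changing the basis set alone, you find a -60.7 kcal/mol reaction energy at B3LYP-D3(BJ)/6-31G(d)//B3LYP-D3(BJ)/def2-SVP in the gas phase, in electronic energy, between the separate, relaxed molecules of the two sides. Changing the functional as well brings you to a -60.2 kcal/mol reaction energy at ωB97X-D/6-311+G(d,p)//B3LYP-D3(BJ)/def2-SVP in the gas phase, in electronic energy, between the separate, relaxed molecules of the two sides.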